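`Cl/[CH:8]=[CH:2]\[CH:4]=[CH2:9].N#C/[CH:7]=[CH:6]/Cl`

Six carbon atoms, C9, C4, C2, C8, C7 and C6, make up the ring in which every bond of this step changes, and at the saddle point these reacting atoms form a ring of six atoms in the exo shape. The whole reaction is `Cl/[CH:8]=[CH:2]\[CH:4]=[CH2:9].N#C/[CH:7]=[CH:6]/Cl>>N#C[C@H:7]1[C@@H:8](Cl)[CH:2]=[CH:4][CH2:9][C@@H:6]1Cl`. The diene `Cl/[CH:8]=[CH:2]\[CH:4]=[CH2:9]` carries a chlorine on C8 and ends in the methylene carbon C9. Its partner `N#C/[CH:7]=[CH:6]/Cl` has the cyano group on C7 and a chlorine on C6. Two new bonds join the molecules: C9-C6 forms at the unsubstituted end of the diene, and C8-C7 forms between the chlorine-bearing carbon and the cyano-bearing carbon. Within the diene, C9-C4 drops to a single bond, C2-C8 drops to a single bond, and C4-C2 rises to a double bond. In the other molecule, C6-C7 drops to a single bond. The product `N#C[C@H:7]1[C@@H:8](Cl)[CH:2]=[CH:4][CH2:9][C@@H:6]1Cl` is a cyclohexene with three stereocentres, at C7, C8 and C6.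

The saddle point and the minima on both sides were optimised at B3LYP-D3(BJ)/def2-SVP; each further level is a single point on those structures. How high is the barrier at the level of the geometries, and how far does the number differ at the others? A convention comes before any energy: barriers are counted from the separated molecules; unless something else is named they are given in electronic energy, in the gas phase, at B3LYP-D3(BJ)/def2-SVP. For the step the optimisation level yields a 21.0 kcal/mol barrier in electronic energy above the separated molecules at B3LYP-D3(BJ)/def2-SVP in the gas phase. Beside it stands a reaction energy of -44.7 kcal/mol in electronic energy between the separate, relaxed molecules of the two sides at B3LYP-D3(BJ)/def2-SVP in the gas phase.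

The next level keeps the basis set of the geometries. Here the single points yield a 26.4 kcal/mol barrier in electronic energy above the separated molecules at ωB97X-D/def2-SVP//B3LYP-D3(BJ)/def2-SVP in the gas phase, along with a reaction energy of -51.1 kcal/mol in electronic energy between the separate, relaxed molecules of the two sides at ωB97X-D/def2-SVP//B3LYP-D3(BJ)/def2-SVP in the gas phase. Set against the starting value, in electronic energy in the gas phase, the change from B3LYP-D3(BJ)/def2-SVP to ωB97X-D/def2-SVP//B3LYP-D3(BJ)/def2-SVP raises the barrier, counted from the separated molecules, by 5.4 kcal/mol.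

What comes out with the second basis set? The calculation finds a 27.8 kcal/mol barrier in electronic energy above the separated molecules at ωB97X-D/6-311+G(d,p)//B3LYP-D3(BJ)/def2-SVP in the gas phase. The accompanying value is a reaction energy of -47.6 kcal/mol in electronic energy between the separate, relaxed molecules of the two sides at ωB97X-D/6-311+G(d,p)//B3LYP-D3(BJ)/def2-SVP in the gas phase. As for the difference, in electronic energy in the gas phase, the change from B3LYP-D3(BJ)/def2-SVP to ωB97X-D/6-311+G(d,p)//B3LYP-D3(BJ)/def2-SVP raises the barrier, counted from the separated molecules, by 6.9 kcal/mol.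

The third basis set remains. The computed result is a 30.3 kcal/mol barrier in electronic energy above the separated molecules at ωB97X-D/def2-TZVP//B3LYP-D3(BJ)/def2-SVP in the gas phase, with a reaction energy of -43.9 kcal/mol in electronic energy between the separate, relaxed molecules of the two sides at ωB97X-D/def2-TZVP//B3LYP-D3(BJ)/def2-SVP in the gas phase. In electronic energy in the gas phase, the change from B3LYP-D3(BJ)/def2-SVP to ωB97X-D/def2-TZVP//B3LYP-D3(BJ)/def2-SVP raises the barrier, counted from the separated molecules, by 9.4 kcal/mol.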